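`C[C:2](O)([OH:8])[CH:4](C)[C:9](O)=[O:7]`

Notes on this one, groups on and next to the reacting atoms as drawn: C2 carries two hydroxyl groups and a methyl group, and its neighbour C4 carries a methyl group, one hydrogen and the carboxylic acid carbon C9, in `C[C:2](O)([OH:8])[CH:4](C)[C:9](O)=[O:7]>>C[C:2](O)=[O:8].C[CH:4]=[C:9](O)[OH:7]`. In this step a hydrogen-oxygen bond forms, a carbon-carbon bond breaks, a hydrogen-oxygen bond breaks, a carbon-carbon single bond becomes a double bond, a carbon-oxygen single bond becomes a double bond and a carbon-oxygen double bond becomes a single bond; the steps of its class, steps that start from one molecule, taken from two public data sets and computed anew, all share this pattern of bonds between the same elements. Of a structure only the changing bonds, and which of them have an atom in common, decide on membership; 10 non-hydrogen atoms is the largest member's size. The reactant is a geminal diol with a carboxylic acid one carbon away, C2 and C9 both bonded to C4. O8 is one of the two diol oxygens and bears H8. O7 is the carbonyl oxygen of the acid, and C9 also bears a hydroxyl group. One molecule splits into two here: the C2-C4 bond breaks, and it is the only link between the diol end and the acid end. O8-H8 breaks and O7-H8 forms. At the saddle point H8, O8, C2, C4, C9 and O7 form a ring of six atoms. C2-O8 rises to a double bond, C9-C4 rises to a double bond and C9-O7 drops to a single bond. New on the product side: acetic acid, `C[C:2](=[O:8])O`, with C2 as its carbonyl carbon, and the alkene `C[CH:4]=[C:9](O)[OH:7]`, with a methyl group and a hydrogen on C4 and two hydroxyl groups on C9. Counted from the minimum at the reactant end of the path: electronic energies, gas phase, geometries from B3LYP-D3(BJ)/def2-SVP throughout. The barrier of this step: 35.2 kcal/mol at B3LYP/def2-SVP; 34.3 kcal/mol at B3LYP-D3(BJ)/def2-SVP; the move, -0.9 kcal/mol. Of its class 36 steps are computed alike: for them that move has a median of -0.5 kcal/mol, and eight of ten lie between -0.8 kcal/mol and 0.0 kcal/mol: this step lies under the lower end of that span. In the median the class hardly moves, by -0.5 kcal/mol: what matters is the allowance; for a next step computed alike expect the barrier at B3LYP-D3(BJ)/def2-SVP within 0.5 kcal/mol of its barrier at B3LYP/def2-SVP plus the class's median: of the steps counted, eight of ten or more bear that out. Two distances for this step: 0.9 kcal/mol between its barriers at B3LYP/def2-SVP and at B3LYP-D3(BJ)/def2-SVP as they stand, 0.4 kcal/mol once the median is added (34.7 kcal/mol): the latter is within the allowance; that allowance is the span's longer side from the median: a step can lie beyond the end nearer the median and within the allowance. This step belongs to the 36 steps counted.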